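Notes on this one, for later. All the forecaster could see were the structures, the bonds that change, the level and the medium; it saw no number of the calculation.

The step as drawn: `CN(C)C(=O)C[S:4][O:1][CH2:7][C:8]#[CH:6]>>CN(C)C(=O)C[S@@:4]([CH:6]=[C:8]=[CH2:7])=[O:1]`.

As drawn, from left to right, this step is a [2,3]-sigmatropic rearrangement of a propargylic sulfenate to an allenyl sulfoxide.

Reading the left side first: S4 is bonded to O1 and to the methylene that ties it to the dimethylamide group. O1 is bonded to C7, C7 to C8, and C8 carries a triple bond to the terminal carbon C6. On the right, S4 is bonded to C6 and still holds O1, now drawn as a double bond. So C6-S4 forms and C7-O1 breaks. In the drawing, C6-C8 goes from triple to double, C8-C7 from single to double, and O1-S4 from single to double. At the transition state the reacting atoms make a ring of five atoms.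

The forecaster reasoned that a weak sulfur-oxygen single bond would be traded for a strong sulfur-oxygen double bond plus a carbon-sulfur bond. It concluded that the step would be strongly exothermic. It reasoned that such a driving force would put the transition state early, resembling the reactant. The forecaster argued that the cyclic and orbitally allowed nature of the step would ease the climb. It reasoned that the large sulfur atom and a partly formed bond would leave the carbon-sulfur distance long. The breaking carbon-oxygen bond was expected to be stretched yet clearly unbroken.

On to the saddle point itself. The structure between the two ends has a single imaginary frequency of 288i cm-1. C6-S4 makes up 39% of the stretching of the two forming and breaking bonds in the imaginary mode, and C7-O1 makes up 61% of the stretching of the two forming and breaking bonds in the imaginary mode.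

Take the breaking bond. The path starts with a C7-O1 distance of 1.43 Å at the reactant end of the path, and the saddle point has a C7-O1 distance of 1.95 Å at the transition state. The forecast of 1.95 Å for C7-O1 is exactly the calculated value and counts as a hit.

Now the forming bond. The optimised structure has a C6-S4 distance of 2.38 Å. The forecast of 2.40 Å for C6-S4 is 0.02 Å longer than the calculated value and counts as a hit. The path ends with a C6-S4 distance of 1.83 Å at the product end of the path.

Energies next. The level is ωB97M-V/def2-TZVP//B3LYP-D3(BJ)/def2-SVP in the gas phase and the energies are given in electronic energy, unless something else is named; a barrier is counted from the reactant at its lowest located minimum. Between the two ends of the step the calculation has a reaction energy in electronic energy between the separate, relaxed molecules of the two sides at ωB97M-V/def2-TZVP//B3LYP-D3(BJ)/def2-SVP in the gas phase that comes to -4.6 kcal/mol. For the climb itself, keeping the structures of the saddle point and of the minima on both sides as B3LYP-D3(BJ)/def2-SVP gave them, the barrier in electronic energy above the reactant at its lowest located minimum in the gas phase is 21.1 kcal/mol at B3LYP-D3(BJ)/def2-SVP, 28.4 kcal/mol at M06-2X/6-31G(d), 25.6 kcal/mol at ωB97X-D/6-311+G(d,p), 22.9 kcal/mol at ωB97X-D/def2-TZVP and 23.8 kcal/mol at ωB97M-V/def2-TZVP. The blind forecast of 17.0 kcal/mol for the barrier in electronic energy above the reactant at its lowest located minimum at ωB97M-V/def2-TZVP//B3LYP-D3(BJ)/def2-SVP in the gas phase lies 6.8 kcal/mol under the calculated value.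

Last question: how far along the path is the saddle point? By bond order is meant the Wiberg bond order in the IAO basis, by charge the IAO charge, at B3LYP-D3(BJ)/def2-SVP. The two bonds in the drawing's main change carry a C6-S4 bond order of 0.36 at the transition state and a C7-O1 bond order of 0.44. The bonds around them show a C8-C7 bond order of 1.44, an O1-S4 bond order of 1.14 and a C6-C8 bond order of 2.40. Charges go in pairs here: the computed structures have S4 with a charge of 0.34 e at the reactant end of the path against S4 with a charge of 0.67 e at the transition state. O1 with a charge of -0.50 e at the reactant end of the path stands against O1 with a charge of -0.66 e at the transition state. C6-S4 has made 43% of its change in bond order, and C7-O1 has made 54% of its change in bond order. The two forming and breaking bonds have made 48% of their change in bond order on average, with a synchronicity of 0.88 at the transition state. Along the path the bonds change in one stage.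

That leaves the placing of the saddle point. The blind forecast that the transition state would be early does not hold: the saddle point is central.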